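Notes to self on this step. Start at the reactant end of the path, where every bond still stands as drawn. The step from left to right: `CN(C)C(=O)[C:4]1=[CH:8][C@@H:5](C)[S:9](=O)(=O)[CH2:1]1>>CN(C)C(=O)[C:4](/[CH:8]=[CH:5]/C)=[CH2:1].O=[S:9]=O`. The step drawn here, read from left to right, is a cheletropic loss of sulfur dioxide from a 3-sulfolene to a diene.

The reactant is a five-membered ring of four carbons and one sulfur. The sulfur carries two oxygens, each drawn with a double bond, and those two stay on it throughout the step. Going round the ring by labels: S9 is joined to C1 and to C5, C1 to C4, C4 to C8 by the one carbon-carbon double bond of the ring, and C8 to C5. C1 is a methylene carbon. C5 carries one hydrogen and a methyl group, and it is the stereocentre of the reactant. C8 carries one hydrogen. C4 carries the dimethylamide group, attached through its carbonyl carbon, with the two methyl groups on the nitrogen. The two carbons bound to sulfur differ as drawn: C1 has two hydrogens, C5 a hydrogen and a methyl group. The amide carbon sits directly on C4, next to C1 and C8, and two bonds away from C5.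

Now the changes. C5-S9 breaks. C1-S9 breaks. Those are the two bonds that break, and the list of changes holds no bond forming between atoms that start out unbonded. S9 leaves with its two oxygens as sulfur dioxide, `O=S=O`. The carbons left behind make the open-chain diene `[CH2:1]=[C:4](/[CH:8]=[CH:5]/C)C(=O)N(C)C`. Three carbon-carbon bonds change order. C5-C8 rises to a double bond. C4-C1 rises to a double bond. C8-C4 drops to a single bond.

Read along the chain, the product runs from the methylene end at C1, by a double bond to C4, by a single bond to C8, by a double bond to C5, and then on to the methyl group. The dimethylamide group stays on C4, now an inner carbon of the diene. The methyl group stays on C5, now an end of the diene, and C1 is the other end, with its two hydrogens. The C5-C8 double bond is drawn trans, with C4 and the methyl group on opposite sides.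

How far have C5-S9 and C1-S9 got at the saddle point, and where does that place stand among steps of this class?

At B3LYP-D3(BJ)/def2-SVP in the gas phase: electronic energies, counted from the minimum at the reactant end of the path; a bond's progress is the share made of its change in Wiberg bond order between the path's two ends. The barrier comes to 18.1 kcal/mol, the reaction energy to +3.7 kcal/mol. At the saddle point C5-S9 measures 2.44 Å (bond order 0.28) and C1-S9 measures 2.20 Å (bond order 0.41). There the two breaking bonds have come 55% of their way on the mean; in its class, 408 steps computed alike, the median is 54% and eight of ten lie between 50% and 58%: this step lies inside that span. These steps split at their median reaction energy, +1.1 kcal/mol: the half with the lower reaction energies has its saddle points at a median of 54%, the other half at 55%: within a point of each other: in this class the two halves do not part; this step is of the half with the higher reaction energies. Three classes computed alike, in the order of their median reaction energies, each with that median and with the median of how far the bonds have come at its saddle points: a diimide reduction of an alkene, 222 steps: -71.4 kcal/mol, 21%; a hetero-Diels-Alder reaction of a heterodiene with an alkene, 165 steps: -29.0 kcal/mol, 35%; this step's class, 408 steps: +1.1 kcal/mol, 54%. Within 4 points of the median of this step's class: there lie eight of ten or more of its steps, and so much a next step of the class has to allow for. With the geometries unchanged, a better level, ωB97M-V/def2-TZVP, gives this step a barrier of 32.4 kcal/mol and a reaction energy of +16.2 kcal/mol. At ωB97M-V/def2-TZVP the median reaction energy for this step's class would be about +14 kcal/mol in place of +1.1 kcal/mol.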